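A: The forecaster saw the structures and the two bonds that change, but it saw no number of the calculation. The reaction as drawn is `Fc1cccc(c1C#Cc1cc2c(ncc[c:9]2[Cl:3])cc1)F.C[S-:2]>>c1ccc(F)c(c1F)C#Cc1ccc2ncc[c:9](c2c1)[S:2]C.[Cl-:3]`.

B: What can anyone read off that?

A: The change drawn is an attack by an anionic nucleophile on an aromatic carbon that carries a halogen. In the substrate C9 bears Cl3. In the product C9 bears S2 of the methanethiolate. C9-S2 forms and C9-Cl3 breaks. The ring that holds C9 also holds the nitrogen, and the neighbouring ring carries the alkyne arm with its difluorophenyl group.

B: And the forecaster's reasoning on the barrier?

A: The forecaster reasoned that the ring nitrogen could take up negative charge as the sulfur attacked C9. It argued that the thiolate would have to give up electrostatic attraction as charge spread into the ring. It thought that disturbing the nitrogen ring should cost energy as well. The forecaster judged the thiolate a soft and polarisable nucleophile, but it judged the ring a good partner. The forecaster inferred its barrier from that balance.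

B: What about the two bonds?

A: The forecaster reasoned that the step should release energy since chloride would be the more stable anion and the new bond to sulfur would be reasonably strong. C9-Cl3 should be stretched only moderately, and C9-S2 should lie clearly beyond its product length.

B: Now the calculation. How high does the barrier lie?

A: The neural network potential OrbMol v2 provided both geometries and energies. The measure is gas-phase electronic energy, from the complex of the two partners, unless noted. The calculation finds a barrier of 1.5 kcal/mol. The blind forecast of 12.0 kcal/mol for the barrier ended up 10.5 kcal/mol too high. One starting conformer underlies the barrier.

B: And the energy of the whole step?

A: The step comes out with a reaction energy of -29.6 kcal/mol, between the path's two minima, the products staying together as one complex.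

B: How far have the bonds come at the transition state?

A: Charges and Wiberg bond orders were computed with GFN2-xTB. For the bond to sulfur, the product side has a C9-S2 length of 1.78 Å at the product end of the path, and the saddle point has a C9-S2 length of 2.74 Å at the transition state. The guess of 2.23 Å for C9-S2 ended up 0.51 Å too short. The same structure carries a bond order of 0.21 for C9-S2.

B: And the bond to chlorine?

A: The saddle point carries a bond order of 0.95 for C9-Cl3. The reactant side has C9-Cl3 of length 1.73 Å in the path's first minimum, and the saddle point has C9-Cl3 at 1.75 Å at the saddle point. The guess of 1.93 Å for C9-Cl3 proved 0.18 Å too long. The potential approximates ωB97M-V/def2-TZVPD. A correction fitted to DFT on steps of this kind lowered the energy of the saddle point by three tenths of a kcal/mol.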